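What does this four-membered ring come apart into, and which bonds go?

Take the groups at the reacting atoms from the drawing: `CCC(=O)[C@@:6]1(CC)[CH2:2][C:4](=O)[O:5]1>>CCC(=O)[C:6](CC)=[O:5].O=[C:4]=[CH2:2]`. C6 bears an ethyl group and a propanoyl group, C2 is a ring methylene with two hydrogens, and C4 is the ring's carbonyl carbon, with its exocyclic oxygen. As drawn, from left to right, this step is a [2+2] cycloreversion of a beta-lactone to a ketene and a carbonyl compound. On the left stands one molecule, the beta-lactone, a four-membered ring of C2, C4, O5 and C6, in which O5 is the ring oxygen of the ester group. C6 is drawn as a stereocentre. On the right stand two molecules. One is the ketene, a chain of the methylene carbon C2, then C4, then the carbonyl oxygen, with two cumulated double bonds. The other is a diketone with two adjacent carbonyl groups and an ethyl group on each; C6 and O5 make up one of these carbonyl groups. Two bonds break: C2-C6 and O5-C4. C2-C4 rises to a double bond in the ketene, and C6-O5 rises to a double bond in the diketone. Both new double bonds lie between atoms already bonded in the ring. C6 carries three partners on the right, and its stereocentre is gone.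

Each reaction energy is taken between the separate, relaxed molecules of the two sides; all energies are electronic energies in the gas phase; only the level of the energy changes: the geometries are those of B3LYP-D3(BJ)/def2-SVP. The reaction energy of this step is 29.8 kcal/mol at B3LYP-D3(BJ)/def2-SVP, 24.2 kcal/mol at B3LYP-D3(BJ)/def2-TZVP, a shift of -5.6 kcal/mol. Among the 167 steps counted for this class, shifts run from -7.3 kcal/mol to -5.4 kcal/mol in eight cases of ten, with a median of -5.9 kcal/mol; among those counted, this step lies inside that span. For a further step in this class, the estimate of the reaction energy at B3LYP-D3(BJ)/def2-TZVP is the value at B3LYP-D3(BJ)/def2-SVP less 5.9 kcal/mol; the margin is 1.4 kcal/mol, as far as that span reaches from the median; that margin is on the change of level alone. For this step the rule yields 29.8 kcal/mol less 5.9 kcal/mol, that is 23.9 kcal/mol, where B3LYP-D3(BJ)/def2-TZVP gives 24.2 kcal/mol, 0.3 kcal/mol away, inside the margin.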